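How does the silyl group get from one end of the chain to the other in `c1ccc(/[CH:4]=[CH:7]/[CH2:5][SiH3:1])nc1>>c1ccc([C@H:4]([SiH3:1])[CH:7]=[CH2:5])nc1`?

Start with the bonds that change. Si1-C4 forms and Si1-C5 breaks. In the same step, C5-C7 rises to a double bond and C7-C4 drops to a single bond.

As drawn, from left to right, this step is a 1,3-silyl shift of an allylsilane.

Now look at what sits on the reacting atoms. Si1 carries three hydrogens, and C5 is a methylene carbon. C7 is the middle carbon of the chain and carries one hydrogen. C4 carries one hydrogen and the pyridine ring, joined through the ring carbon next to the nitrogen.

That leaves several open questions. How far is silicon from each end carbon at the saddle point? Does Si1 leave C5 before it reaches C4? And what does the passage cost?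

The saddle point has a single imaginary frequency of 341i cm-1, and its geometry places Si1-C4 at 2.36 Å and Si1-C5 at 2.41 Å at the transition state. For comparison, the starting structure has Si1-C5 at 1.91 Å at the reactant end of the path, and the finished structure has Si1-C4 at 1.92 Å at the product end of the path.

How far has each bond come? The bond orders are of Wiberg's kind, in the IAO basis and the charges are IAO charges, at B3LYP-D3(BJ)/def2-SVP. The saddle point carries a bond order of 0.22 for Si1-C5 at the transition state and a bond order of 0.23 for Si1-C4. Measured against the full change, Si1-C5 has covered 78% of the way to its product bond order, while Si1-C4 has covered 25% of the way to its product bond order. Along the path Si1-C5 changes before Si1-C4.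

Does that split the step into separate events? Along the path the bonds change in one stage.

Where on the way does the saddle point lie? The two forming and breaking bonds have made 52% of their change in bond order on average at the transition state, and the transition state is central.

What happens to the charge on the travelling atom? The starting structure holds 0.64 e on Si1 at the reactant end of the path, and the saddle point holds 0.75 e on Si1 at the transition state. For the carbon that receives silicon, the starting structure holds -0.17 e on C4 at the reactant end of the path, and the saddle point holds -0.28 e on C4 at the transition state.

Now for the cost. Energies are given in electronic energy at ωB97M-V/def2-TZVP//B3LYP-D3(BJ)/def2-SVP in the gas phase, unless something else is named, and a barrier is counted from the minimum at the reactant end of the path. The calculation gives a barrier of 44.5 kcal/mol in electronic energy above the minimum at the reactant end of the path at ωB97M-V/def2-TZVP//B3LYP-D3(BJ)/def2-SVP in the gas phase.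

Where does the step end? It closes with a reaction energy in electronic energy between the minima at the two ends of the path at ωB97M-V/def2-TZVP//B3LYP-D3(BJ)/def2-SVP in the gas phase that comes to 4.1 kcal/mol.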